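Across the step every bond stays in place, and the drawing at the start serves for the end as well. The step is followed here in `[c:7]1(C)[c:4](-[n:3]2[c:5]([CH3:1])nc3[c:2]2nc(nc3NC(C2CC2)C2CC2)C)[cH:6]cc(c1)OC`, compound P, and in `C(C(CC)Nc1n2n[c:12]([c:17](-[c:18]3[cH:16]c(c(OC)c[c:11]3[CH3:14])F)[c:10]2[n:15]c(n1)C)[CH3:13])C`, compound Q. In each the step is the passage of two joined aromatic rings through one plane. In both molecules a benzene ring with a methoxy group opposite the axis is joined by a single bond to a fused ring system holding several ring nitrogens, and that system also carries a methyl group and an amino side chain. Geometries and energies were obtained with OrbMol v2 (a neural network potential). At the moving part the axes differ in kind: N3-C4 runs from a ring nitrogen to a ring carbon, while C17-C18 runs from ring carbon to ring carbon. Around N3-C4 of compound P, C7 bears a methyl group, C6 bears a hydrogen, C5 bears a methyl group and C2 belongs to a fused ring. Around C17-C18 of compound Q, C12 bears a methyl group, C10 belongs to a fused ring, C16 bears a hydrogen and C11 bears a methyl group. The sets of neighbours are alike, and the difference lies in how they are paired across the axis. Going through the plane brings C5 of compound P past C6 and C2 past C7. Going through the plane brings C10 of compound Q past C16 and C12 past C11. Compound P sends its methyl groups along separate edges, one toward a hydrogen and the other toward the fused ring, whereas compound Q brings both methyl groups onto a single edge and leaves the other edge to the fused ring and a hydrogen. On that edge the ring nitrogen N15, bonded to C10, is the atom turned toward the benzene ring. The twist of one ring against the other of compound P moves from about 75° through 0° at the saddle to about 75°. On the edge where C5 of compound P faces C6, the closest contact at the saddle point is H1···H6 at 1.89 Å. The potential stands in for ωB97M-V/def2-TZVPD. The axis of compound Q runs the same kind of path. At the start the twist about C17-C18 of compound Q is about 60°, at the saddle point 0°, at the end about 60°. On the edge where C10 of compound Q faces C16, the closest contact at the transition state is N15···H16 at 2.01 Å. Where C12 of compound Q passes C11, the nearest approach is H13···H14 at 1.98 Å. At the saddle point C17-C18 of compound Q comes to 1.50 Å; it is 1.48 Å at the start and 1.48 Å at the end. With the geometries in hand, the energies follow. Counting starts at the first minimum, in gas-phase electronic energy. Climbing from the start to the saddle point takes a 25.1 kcal/mol barrier for compound P. One starting conformer of each molecule was followed. The end minus the start of compound P comes to 0.0 kcal/mol, and the two count as level. The corresponding climb requires a barrier of 12.4 kcal/mol for compound Q. The end of compound Q lies at 0.0 kcal/mol against the start, which counts as level. One saddle point was found in each molecule, and more may exist. Taken as computed, the comparison runs from the molecule with both methyl groups on a single edge to the molecule with its methyl groups on separate edges. From compound Q to compound P the barrier goes up by 12.7 kcal/mol. The atom at the ring end of the axis, the amino side chain and the fluorine on the benzene ring of compound Q all vary along with the pairing of the edges. These are different molecules, so a gap in barrier need not come from the axis alone.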